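Which bonds change when methanol passes two hydrogens to an aldehyde, what barrier does this step have, and how far does that barrier depend on the kind of calculation? In methanol, `[CH3:9][OH:8]`, C9 carries O8 and three hydrogens, one of them H9, and O8 carries H8 as its one hydrogen. In the aldehyde, `CCOC(C)(C)[CH:7]=[O:5]`, C7 carries one hydrogen and is double-bonded to O5. The neighbour of C7 is a carbon with no hydrogen of its own: it bears two methyl groups and an ethoxy group, attached through the ether oxygen. The reaction as drawn is `[CH3:9][OH:8].CCOC(C)(C)[CH:7]=[O:5]>>[CH2:9]=[O:8].CCOC(C)(C)[CH2:7][OH:5]`. As drawn, from left to right, this step is an uncatalysed transfer of two hydrogens from an alcohol to a carbonyl group.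

Two bonds break, both in methanol: H9-C9 on the carbon and O8-H8 on the oxygen. Two bonds form, both on the aldehyde group: H9-C7 at the carbonyl carbon and H8-O5 at the carbonyl oxygen. The hydrogen taken from carbon lands on carbon, and the hydrogen taken from oxygen lands on oxygen. In the same step, C9-O8 rises to a double bond and C7-O5 drops to a single bond. No bond links C9 or O8 to C7 or O5 on either side of the arrow: the two hydrogens alone pass between the molecules. The ethoxy group and the two methyl groups appear unchanged on the right. No species as drawn carries a formal charge or holds a ring. New on the right are formaldehyde, `[CH2:9]=[O:8]`, whose C9 now bears two hydrogens and a double bond to O8, and the primary alcohol `CCOC(C)(C)[CH2:7][OH:5]`, whose C7 now bears the former H9 and whose O5 bears the former H8.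

Barriers from the separated molecules, in electronic energy, in the gas phase, on geometries optimised at B3LYP-D3(BJ)/def2-SVP. 24.0 kcal/mol at B3LYP/def2-SVP, 19.5 kcal/mol at B3LYP-D3(BJ)/def2-SVP: this step's barrier moves by -4.5 kcal/mol between the two. Of its class 38 steps are computed alike: for them that move has a median of -4.9 kcal/mol, and eight of ten lie between -7.0 kcal/mol and -4.0 kcal/mol: this step lies inside that span. For a next step of this class computed alike: add the class's median to the barrier at B3LYP/def2-SVP and allow for 2.1 kcal/mol: so near the sum came to the barrier at B3LYP-D3(BJ)/def2-SVP in eight of ten or more of these steps. On this step itself 24.0 kcal/mol with the median added gives 19.1 kcal/mol, 0.4 kcal/mol from the 19.5 kcal/mol at B3LYP-D3(BJ)/def2-SVP: within that allowance. With the geometries unchanged, a better level, ωB97M-V/def2-TZVP, gives this step a barrier of 28.8 kcal/mol.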